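What sits at the reacting atoms, as drawn? A ring nitrogen with one hydrogen stands next to a ring methylene carbon, and the reaction reads `OC[C@@H]1[NH:8][CH2:7]1>>OC[C@@H]1[NH2+:8][CH-:7]1`. In this step a hydrogen-nitrogen bond forms and a carbon-hydrogen bond breaks; the steps of its class, steps that start from one molecule, taken from two public data sets and computed anew, all share this pattern of bonds between the same elements. In the steps of one class the same bonds change and the same ones share an atom; the members have at most 9 non-hydrogen atoms.

What is the reactant? The molecule `OC[C@H]1CN1` is an aziridine, a three-membered ring of two carbons and one nitrogen, with no formal charge. One ring carbon is a stereocentre that bears one hydrogen and a hydroxymethyl group.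

Which atoms take part? N8 is the ring nitrogen, and it bears one hydrogen. C7 is the ring methylene carbon, bonded to N8, and it bears H7 and one further hydrogen. The hydroxymethyl group stands on the ring carbon that is bonded to both of them, and neither N8 nor C7 carries any substituent other than hydrogen.

Which bonds change? C7-H7 breaks and N8-H7 forms. H7 is the one atom that these two bonds share.

What is new in the product? In `OC[C@H]1[CH-:7][NH2+:8]1`, N8 bears two hydrogens and a formal positive charge, while C7 bears one hydrogen and a formal negative charge. The two opposite formal charges stand on adjacent atoms.

In this class one molecule passes through the saddle point; its barriers here are measured from the minimum at the reactant end of the path, at B3LYP-D3(BJ)/def2-SVP, on that level's own geometries and harmonic frequencies, the gas ideal at 1 atm, 298.15 K. To the electronic barrier are added the changes in zero-point energy and thermal enthalpy and the entropy term, which is minus the temperature times the change in entropy. This step's barrier is 71.9 kcal/mol in electronic energy and 67.6 kcal/mol in free energy: a correction of -4.3 kcal/mol. Taken alone the entropy term amounts to -0.6 kcal/mol; with one molecule, translation is kept and rotation nearly so, and what changes is vibration. Counted over 197 of the class's steps, the correction has a median of -3.7 kcal/mol; the middle four fifths reach from -4.4 kcal/mol to -3.0 kcal/mol; the step told here lies inside that range. For a further step of the class: its electronic barrier less 3.7 kcal/mol, margin 0.7 kcal/mol: enough in at least four of five counted steps. Here: 68.2 kcal/mol with the median correction, 67.6 kcal/mol by the calculation: 0.6 kcal/mol apart, inside the margin.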